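Which of the two ring cleavages open to `CC1(C)C(=O)O[C@H]1C1CCC1`, loss of carbon dioxide or loss of a ketene, has the lower barrier, and by how much?

The drawn molecule has a four-membered ring of three carbons and one oxygen, and it carries a cyclobutyl substituent. In the labelled form, `C[C:3]1(C)[C:4](=O)[O:9][C@H:8]1C1CCC1`, C3 carries two methyl groups. C4 is the carbonyl carbon and is bonded to the ring oxygen O9. O9 is bonded to C8, and C8 carries the cyclobutyl group and one hydrogen and is bonded to C3.

Each path cuts one pair of opposite ring bonds. Loss of carbon dioxide runs `C[C:3]1(C)[C:4](=O)[O:9][C@H:8]1C1CCC1>>C[C:3](C)=[CH:8]C1CCC1.O=[C:4]=[O:9]`. Here C3-C4 and C8-O9 break, and C3-C8 and O9-C4 each rise to a double bond. Loss of a ketene runs `C[C:3]1(C)[C:4](=O)[O:9][C@@H:8]1C1CCC1>>C[C:3](C)=[C:4]=O.C1CC([CH:8]=[O:9])C1`. Here C3-C8 and O9-C4 break, and C3-C4 and C8-O9 each rise to a double bond. The reactants drawn for the two paths are mirror images, but either enantiomer can take either path.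

From the structures alone, one would expect the two paths to part on their driving forces. The forecaster reasoned that carbon dioxide would be an exceptionally stable fragment and that the trisubstituted alkene would add to the gain. The forecaster thought that the ketene would be far less stabilized, with little net gain from opening the ring. The forecaster reasoned that C8-O9 would be the weakest ring bond and would stretch first. It thought that positive character would build on C8 with help from the cyclobutyl group, while negative charge should gather on the carboxylate fragment. The forecaster argued that the ketene path would have to place charge on atoms with less favorable stabilization. The forecaster expected that loss of carbon dioxide would have the lower barrier, and that the gap would be a clear one.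

The level is ωB97M-V/def2-TZVP//B3LYP-D3(BJ)/def2-SVP in the gas phase and the energies are given in electronic energy, unless something else is named; a barrier is counted from the reactant at its lowest located minimum. On the order of the two barriers, the blind forecast that the loss of carbon dioxide path would have the lower barrier holds: the barrier in electronic energy above the reactant at its lowest located minimum at ωB97M-V/def2-TZVP//B3LYP-D3(BJ)/def2-SVP in the gas phase on the loss of a ketene path, 62.1 kcal/mol, is higher than that on the loss of carbon dioxide path, 40.4 kcal/mol. The blind forecast of 10.0 kcal/mol for the gap by which the loss of carbon dioxide path would lie below the other, both barriers taken in electronic energy above the reactant at its lowest located minimum at ωB97M-V/def2-TZVP//B3LYP-D3(BJ)/def2-SVP in the gas phase, came out 11.7 kcal/mol too small.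

What do the two saddle points look like? By bond order is meant the Wiberg bond order in the IAO basis, at B3LYP-D3(BJ)/def2-SVP. The optimised structure has lengths of 1.78 Å for C3-C4 and 2.16 Å for C8-O9 at the transition state of the loss of carbon dioxide path. In terms of bond order, C3-C4 has made 39% of its change in bond order, and C8-O9 has made 79% of its change in bond order. C8-O9 is further along than C3-C4 at the transition state of the loss of carbon dioxide path, and the transition state of the loss of carbon dioxide path is central.

The other saddle point shows lengths of 2.28 Å for C3-C8 and 1.87 Å for O9-C4 at the transition state of the loss of a ketene path. The bond orders there give a second profile: C3-C8 has made 69% of its change in bond order, and O9-C4 has made 66% of its change in bond order. At the transition state of the loss of a ketene path, C3-C8 and O9-C4 are about equally far along, and the transition state of the loss of a ketene path is late.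

The answer to the question is now in hand: the loss of carbon dioxide path is favoured over the loss of a ketene path, of the paths computed, and the barrier in electronic energy above the reactant at its lowest located minimum at ωB97M-V/def2-TZVP//B3LYP-D3(BJ)/def2-SVP in the gas phase of the loss of a ketene path lies 21.7 kcal/mol above that of the loss of carbon dioxide path.

The separated fragments come next, and the reaction energy in electronic energy between the separate, relaxed molecules of the two sides at ωB97M-V/def2-TZVP//B3LYP-D3(BJ)/def2-SVP in the gas phase on the loss of a ketene path, 37.0 kcal/mol, is higher than that on the loss of carbon dioxide path, -6.9 kcal/mol.

As a final check on the gap, the barrier in electronic energy above the reactant at its lowest located minimum at B3LYP-D3(BJ)/def2-SVP in the gas phase on the loss of a ketene path, 57.0 kcal/mol, is higher than that on the loss of carbon dioxide path, 35.5 kcal/mol.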